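`C=[C:8]1[O:7][C:9](=O)[C@@:4]1(C)C(F)(F)F`

Bonds at issue: C4-C9 and O7-C8, in `C=[C:8]1[O:7][C:9](=O)[C@@:4]1(C)C(F)(F)F>>C=[C:8]=[C:4](C)C(F)(F)F.O=[C:9]=[O:7]`. As drawn, from left to right, this step is a loss of carbon dioxide from a 4-alkylidene beta-lactone to an allene. Both of these bonds break, and both belong to the four-membered ring of the reactant `C=[C:8]1[O:7][C:9](=O)[C@@:4]1(C)C(F)(F)F`, which runs C4, C9, O7, C8 and back to C4. C9 is the carbonyl carbon of the lactone: it carries its exocyclic oxygen and is joined to the ring oxygen O7. C8 is bonded to O7 and holds the exocyclic methylene through a double bond. C4 is a quaternary stereocentre: it bears a methyl group and a trifluoromethyl group and links C9 to C8. C4-C8 rises to a double bond. C8 now has a double bond on each side as the middle carbon of the allene `C=[C:8]=[C:4](C)C(F)(F)F`, and C4 is a stereocentre no more. C9-O7 rises to a double bond as well, and C9 now holds its two oxygens as the carbon of `O=C=O`, a separate molecule. Both barriers count from the reactant at its lowest located minimum, at B3LYP-D3(BJ)/def2-SVP in the gas phase, with geometries and harmonic frequencies of that level; in this class one molecule passes through the saddle point. No vibration is ever at rest; what all of them keep at absolute zero is the zero-point energy, and its change enters the barrier. A correction of -3.2 kcal/mol leads from this step's barrier of 48.4 kcal/mol in electronic energy to 45.2 kcal/mol with zero-point energy. The class is counted over 60 steps: their median correction is -3.0 kcal/mol, and four in five of them fall between -3.3 kcal/mol and -2.7 kcal/mol; the step told here lies inside that range. To estimate a further step of this class, take 3.0 kcal/mol off its electronic barrier and expect to be within 0.3 kcal/mol, as for at least four in five counted steps. The rule's answer for this step is 45.4 kcal/mol, the calculated barrier 45.2 kcal/mol; they part by 0.2 kcal/mol: inside the margin.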